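Which bonds have to be made and which broken here? Read them off the drawing: `C[CH3:9].C[C:4](C)(O)[CH:5]=O>>C[CH:4](C)O.C[CH2:9][CH:5]=O`. In this step a carbon-carbon bond forms, a carbon-hydrogen bond forms, a carbon-carbon bond breaks and a carbon-hydrogen bond breaks; the steps of its class, steps that start from two molecules, taken from a public data set and computed anew, all share this pattern of bonds between the same elements. The class takes in which changing bonds share an atom and leaves out all else in a structure; in size the members go up to 10 non-hydrogen atoms. Now name them by label: C4-H9 forms, C5-C9 forms, C9-H9 breaks and C4-C5 breaks. What are you looking at on the left? One molecule is ethane, `C[CH3:9]`, and its carbon C9 bears a methyl group, H9 and two further hydrogens. The other is `C[C:4](C)(O)[CH:5]=O`, an aldehyde whose carbon C5 bears one hydrogen and a double bond to oxygen. Its neighbour C4, joined to C5 by a single bond, bears two methyl groups and a hydroxyl group. Neither molecule carries a formal charge as drawn. Which atoms take part in the change? You have four of them: C4, C5, C9 and H9. At the saddle point these reacting atoms form a ring of four atoms. And what is new on the right? The new C4-H9 bond gives `C[CH:4](C)O`, an alcohol in which C4 bears the former H9 where C5 stood. The new C5-C9 bond gives `C[CH2:9][CH:5]=O`, an aldehyde in which C5 bears an ethyl group where C4 stood. Both barriers count from the separated molecules, at B3LYP-D3(BJ)/def2-SVP, with geometries and harmonic frequencies of that level, as ideal gases at 298.15 K and 1 atm each; in this class two molecules meet at the saddle point. From electronic to Gibbs free energy a barrier adds three changes: zero-point energy, thermal enthalpy, and entropy times minus the temperature. In free energy the barrier of this step reads 88.9 kcal/mol, in electronic energy 79.8 kcal/mol: they differ by the correction, +9.1 kcal/mol. +10.4 kcal/mol is the entropy term by itself: where two molecules moved and turned freely, one unit does so at the saddle point, and the rest has become vibration. Four in five of 85 counted steps of the class show a correction from +8.4 kcal/mol to +11.1 kcal/mol, median +9.8 kcal/mol; this step's correction lies inside that range. The rule to carry over: electronic barrier plus 9.8 kcal/mol gives the barrier in free energy, within 1.4 kcal/mol for at least four in five counted steps. This step's own sum, 89.6 kcal/mol, misses the computed 88.9 kcal/mol by 0.7 kcal/mol: inside the margin.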